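Look at the board with me, and start with the groups on the reacting atoms: `CC(=O)/[CH:4]=[CH:3]/[CH:5]=[CH2:6].c1cc(C[CH:8]=[O:1])co1>>CC(=O)[C@@H:4]1[CH:3]=[CH:5][CH2:6][O:1][C@H:8]1Cc1ccoc1`. What sits where? In the first molecule, C4 carries the acetyl group and is double-bonded to C3. C3 is joined to C5, and C5 is double-bonded to C6, the methylene end of the chain. In the second molecule, C8 is double-bonded to O1, and C8 also carries a methylene link to a furan ring.

Now, which bonds must change? Compare the two sides and you can read it off. C4-C8 forms, and C6-O1 forms. Count round the product: C4, C3, C5, C6, O1, C8, a six-membered ring. C3-C5 rises to a double bond, and C4-C3, C5-C6 and C8-O1 each drop to a single bond. The acetyl group and the furan ring come through unchanged.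

The step drawn here, read from left to right, is a hetero-Diels-Alder reaction of a diene with a heterodienophile.

The saddle point of this step and the minima on both sides were optimised at B3LYP-D3(BJ)/def2-SVP in gas phase. At that saddle point, the reacting atoms form a ring of six atoms, and the shape is exo, with the acetyl carbonyl group s-trans to the C4-C3 double bond. Every other level you meet today is a single point on those geometries. So what are your questions? How high is the barrier at each level? And how far does each level stand from the level of the geometries?

Unless something else is named, an energy here is an electronic energy at B3LYP-D3(BJ)/def2-SVP in the gas phase and a barrier is counted from the separated molecules. Begin at home: the calculation gives a 17.5 kcal/mol barrier above the separated molecules, in electronic energy at B3LYP-D3(BJ)/def2-SVP in the gas phase. Keep the basis set, and the first single point comes to a 29.5 kcal/mol barrier above the separated molecules, in electronic energy at B3LYP/def2-SVP//B3LYP-D3(BJ)/def2-SVP in the gas phase. What about a different functional on that basis set? Here you have a 21.0 kcal/mol barrier above the separated molecules, in electronic energy at ωB97X-D/def2-SVP//B3LYP-D3(BJ)/def2-SVP in the gas phase. And a new basis set? That single point yields a 21.6 kcal/mol barrier above the separated molecules, in electronic energy at B3LYP-D3(BJ)/def2-TZVP//B3LYP-D3(BJ)/def2-SVP in the gas phase.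

Now turn to the product side of the step. The level of the geometries has a reaction energy of -22.5 kcal/mol between the separate, relaxed molecules of the two sides, in electronic energy at B3LYP-D3(BJ)/def2-SVP in the gas phase. Take the single points in the same order, and you meet a reaction energy of -12.6 kcal/mol between the separate, relaxed molecules of the two sides, in electronic energy at B3LYP/def2-SVP//B3LYP-D3(BJ)/def2-SVP in the gas phase. Next comes a reaction energy of -28.8 kcal/mol between the separate, relaxed molecules of the two sides, in electronic energy at ωB97X-D/def2-SVP//B3LYP-D3(BJ)/def2-SVP in the gas phase. The last entry is a reaction energy of -15.6 kcal/mol between the separate, relaxed molecules of the two sides, in electronic energy at B3LYP-D3(BJ)/def2-TZVP//B3LYP-D3(BJ)/def2-SVP in the gas phase.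

Back to the barriers, then, level by level. How far does each single point stand from home? With B3LYP-D3(BJ)/def2-SVP as the reference, B3LYP/def2-SVP//B3LYP-D3(BJ)/def2-SVP gives a barrier, counted from the separated molecules, that is 12.0 kcal/mol higher, in electronic energy in the gas phase. For the next level, with B3LYP-D3(BJ)/def2-SVP as the reference, ωB97X-D/def2-SVP//B3LYP-D3(BJ)/def2-SVP gives a barrier, counted from the separated molecules, that is 3.5 kcal/mol higher, in electronic energy in the gas phase. And for the new basis set, with B3LYP-D3(BJ)/def2-SVP as the reference, B3LYP-D3(BJ)/def2-TZVP//B3LYP-D3(BJ)/def2-SVP gives a barrier, counted from the separated molecules, that is 4.1 kcal/mol higher, in electronic energy in the gas phase. Outside that comparison, ωB97M-V/def2-TZVP, which benchmarks usually find more accurate, gives this step a barrier of 23.1 kcal/mol and a reaction energy of -24.6 kcal/mol on the same geometries.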